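Question: how high is the barrier for the ring closure between `CC[CH:9]=[C:2]=O` and `[CH2:6]=[CH:4]OCC`, and how does the number depend on the level at which it is evaluated?

Two new bonds have to be made: C9-C4 forms and C2-C6 forms. Nothing is broken outright. C9-C2, drawn double in `CC[CH:9]=[C:2]=O`, drops to a single bond, and C6-C4, drawn double in `CCO[CH:4]=[CH2:6]`, drops to a single bond as well. C2 keeps its oxygen as a carbonyl group throughout. C9 carries the ethyl group and C4 carries the ethoxy group, and these two carbons become neighbours in the product `CCO[C@@H:4]1[C@H:9](CC)[C:2](=O)[CH2:6]1`. The four labelled carbons end up joined in a cycle, so the product is a four-membered ring ketone with two stereocentres next to each other.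

The saddle point and the minima on both sides were optimised at B3LYP-D3(BJ)/def2-SVP in the gas phase; every other level enters as a single point on those geometries. What remains open is this: how high is the climb at the geometry's own level, what do the other two levels make of it, and by how much does each of them shift the number?

Before any value, the convention: energies are given in electronic energy at B3LYP-D3(BJ)/def2-SVP in the gas phase, unless something else is named, and a barrier is counted from the separated molecules.

For the approach of the two molecules to the saddle point, the calculation finds a 13.2 kcal/mol barrier in electronic energy above the separated molecules at B3LYP-D3(BJ)/def2-SVP in the gas phase. With the second level on those structures, the result is a 15.9 kcal/mol barrier in electronic energy above the separated molecules at ωB97X-D/def2-SVP//B3LYP-D3(BJ)/def2-SVP in the gas phase. The third level returns a 17.5 kcal/mol barrier in electronic energy above the separated molecules at ωB97X-D/def2-TZVP//B3LYP-D3(BJ)/def2-SVP in the gas phase.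

The reaction energies come next, in the same order of levels. Closing the ring corresponds to a reaction energy of -25.4 kcal/mol in electronic energy between the separate, relaxed molecules of the two sides at B3LYP-D3(BJ)/def2-SVP in the gas phase. The second level has a reaction energy of -31.8 kcal/mol in electronic energy between the separate, relaxed molecules of the two sides at ωB97X-D/def2-SVP//B3LYP-D3(BJ)/def2-SVP in the gas phase. At the third level one obtains a reaction energy of -25.2 kcal/mol in electronic energy between the separate, relaxed molecules of the two sides at ωB97X-D/def2-TZVP//B3LYP-D3(BJ)/def2-SVP in the gas phase.

Now the shifts against the geometry's own level. In electronic energy in the gas phase, the change from B3LYP-D3(BJ)/def2-SVP to ωB97X-D/def2-SVP//B3LYP-D3(BJ)/def2-SVP raises the barrier, counted from the separated molecules, by 2.7 kcal/mol. In electronic energy in the gas phase, the change from B3LYP-D3(BJ)/def2-SVP to ωB97X-D/def2-TZVP//B3LYP-D3(BJ)/def2-SVP raises the barrier, counted from the separated molecules, by 4.4 kcal/mol.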